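Which bonds change in `C/[N:1]=[C:7](\C(F)(F)F)[N:3]=[N+:6]=[N-:9]>>C[n:1]1[c:7](C(F)(F)F)[n:3][n:6][n:9]1`, and what barrier does this step have at two levels of theory?

As drawn, from left to right, this step is an azide-tetrazole ring closure.

One bond has to be made, N1-N9, and none of the drawn bonds has to be broken. Alongside the new bond, N1-C7 and N3-N6 drop to single bonds and C7-N3 gains double-bond character.

The reactant, `C/[N:1]=[C:7](/[N:3]=[N+:6]=[N-:9])C(F)(F)F`, is an open chain with no ring. Its carbon C7 carries three groups: N1 through a double bond, N3 through a single bond, and a trifluoromethyl group. N1 bears a methyl group, and across the N1-C7 double bond the methyl group and the azide group are drawn trans. The azide group is a row of three nitrogen atoms: N3 stands on C7, N6 stands in the middle with a formal positive charge, and N9 stands at the end with a formal negative charge. N9 is bonded to N6 alone, through a bond drawn double. Counted along the chain, N1, C7, N3, N6 and N9 follow one another, so a bond between the two ends closes a ring.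

Reactant and product are isomers: no atom enters or leaves, no hydrogen shifts, and the methyl and trifluoromethyl groups stay where they are. What is new in the product, `C[n:1]1[n:9][n:6][n:3][c:7]1C(F)(F)F`, is a five-membered ring of four nitrogen atoms and one carbon atom. N1 now bears the methyl group, C7 and N9, and the formal charges of the azide group are gone.

The geometries come from B3LYP-D3(BJ)/def2-SVP; the barriers, electronic energies in the gas phase, count from the reactant at its lowest located minimum. Between B3LYP/def2-SVP and B3LYP-D3(BJ)/def2-SVP this step's barrier moves by -0.7 kcal/mol: from 15.3 kcal/mol to 14.6 kcal/mol. The class's own record, 355 steps computed alike: a median move of -0.6 kcal/mol, eight of ten from -1.0 kcal/mol to -0.5 kcal/mol: this step lies inside that span. For a next step of this class computed alike: add the class's median to the barrier at B3LYP/def2-SVP and allow for 0.4 kcal/mol: so near the sum came to the barrier at B3LYP-D3(BJ)/def2-SVP in eight of ten or more of these steps. This step's own sum, 14.7 kcal/mol, misses its barrier at B3LYP-D3(BJ)/def2-SVP by 0.1 kcal/mol: within the allowance.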